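`C[C@H:1]1[CH:6]=[C:8](c2ccncc2)[CH2:3][C:5]1=[O:4]>>C/[CH:1]=[CH:6]/[C:8](c1ccncc1)=[CH2:3].[C-:5]#[O+:4]`

`C[C@H:1]1[CH:6]=[C:8](C=O)[CH2:3][C:5]1=[O:4]>>C/[CH:1]=[CH:6]/[C:8](C=O)=[CH2:3].[C-:5]#[O+:4]`

Taken from left to right as drawn, the one reaction is a cheletropic loss of carbon monoxide from a cyclic ketone to a diene and so is the other.

Single change between the two structures: the group on C8, a 4-pyridyl ring in the 4-pyridyl member, a formyl group in the formyl member. Left-hand side, both members: one molecule, a five-membered ring of C1, C6, C8, C3 and C5, with C5 the ketone carbon, double-bonded to O4, and a double bond between C6 and C8. C1 carries the methyl group and C3 is the ring's methylene. Right-hand side, both members: two molecules, an open-chain diene and carbon monoxide, which is C5 and O4. Gone on the right: C1-C5 and C3-C5, so the ring is open and C5 has left the carbon chain. No bond joins two atoms that were unbonded on the left. Drawn changes among atoms that stay bonded: C1-C6 rises to a double bond, C8-C3 rises to a double bond, C6-C8 drops to a single bond, and C5-O4 rises to a triple bond. Note for later: the changed group sits on C8 on each side, so directly on an atom whose bonds change, in the ring on the left and at the inner diene carbon on the right. That puts it next to C6 and C3. C1 and C5 are further off.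

The four numbers rest on the structures optimised at B3LYP-D3(BJ)/def2-SVP, on which the harmonic frequencies are computed at the same level; the level B3LYP-D3(BJ)/def2-SVP and the gas phase are common to the four reaction energies; reaction energies are ranked with their signs, the more negative being the lower, and not ranked at 1.0 kcal/mol or less apart; both reaction energies are defined alike: the difference between the separate, relaxed molecules of the two sides, with the left-hand side subtracted; each free energy is that of ideal gases at 1 atm and 298.15 K; where one molecule becomes two, vibration is traded for the free motion of a further molecule, and the entropy so gained puts the reaction energy in free energy below the electronic one. For the reaction energy in electronic energy the calculation returns 30.2 kcal/mol for the 4-pyridyl member and 28.5 kcal/mol for the formyl member, so that the formyl member lies 1.7 kcal/mol lower. The 4-pyridyl member has a reaction energy of 15.3 kcal/mol in free energy, the formyl member one of 13.7 kcal/mol: a difference of 1.6 kcal/mol, and the formyl member lies lower. On paper, the formyl member's reaction forwards and the 4-pyridyl member's backwards add up to an exchange, whose energy is the formyl member's reaction energy less the 4-pyridyl member's. From electronic energy to free energy, -14.9 kcal/mol is the shift of the 4-pyridyl member's reaction energy and -14.8 kcal/mol that of the formyl member's; the difference between the two changes by 0.1 kcal/mol, from -1.7 kcal/mol to -1.6 kcal/mol. Within the class (320 counted pairs from 264 reactions), signs aside, the median is 14.8 kcal/mol for a reaction energy's shift and 0.3 kcal/mol for a difference's change, and 0.7 kcal/mol bounds the change in eight pairs out of ten; a lower member can be named in electronic energy in 192 pairs: in free energy the same member is lower in 163, the other in none, and the call is too close in 29; that count includes this pair. Looking ahead to the next pair of this class, the difference in electronic energy is kept as the estimate in free energy, with 0.7 kcal/mol either way covering eight cases out of ten; the ranking is kept in 163 of 192 ranked pairs; one reaction energy alone shifts by 14.8 kcal/mol in the median, at least double the 0.3 kcal/mol of a difference; the accuracy of the harmonic treatment is not what these counts test. For this pair the rule is off by 0.1 kcal/mol, a miss within the 0.7 kcal/mol that covers eight pairs in ten; the ranking is the same both times: the formyl member lies lower in electronic energy and in free energy.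

How often such an estimate holds was counted on some computed cases of the class; for further cases it may hold less often.

B3LYP-D3(BJ)/def2-SVP puts the electronic reaction energies too high: on the same geometries ωB97M-V/def2-TZVP gives +24.7 kcal/mol for the 4-pyridyl member and +24.5 kcal/mol for the formyl member. By those values the two reaction energies are too close to rank. In free energy, by the same corrections as above, they become +9.8 kcal/mol for the 4-pyridyl member and +9.7 kcal/mol for the formyl member, so there the two reaction energies are too close to rank.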